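Bonds first, and here is the step they belong to: `COc1cc(O[C@H]2CCCC[C:3]2=[O:6])c2c(C)cc(=O)oc2c1.[IrH+:7]<-1<-2<-3<-4<-5([O:2]CC[NH:1]5C)<-[c]5([c]1([c]4([c-]3([c]52C)C)C)C)C>>COc1cc(O[C@H]2CCCC[C@H:3]2[OH:6])c2c(C)cc(=O)oc2c1.[Ir+:7]<-1<-2<-3<-45(<-[c-]6([c]4(C)[c]3([c]1(C)[c]26C)C)C)[O:2]CC[N:1]5C`. As the drawing has it, C3-H7 and O6-H1 form, and Ir7-H7 and N1-H1 break. The step is the reduction of a carbonyl group by an iridium hydride and the amine bound beside it. The substrate is a cyclohexanone, with C3 and O6 as its carbonyl. Both energies and geometries are those of OrbMol v2, a neural network potential. The ring carbon bonded to C3 carries an oxygen that links it to a coumarin, and that coumarin has a methoxy group and a methyl group on it.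

Now the metal. In the starting complex Ir7 holds pentamethylcyclopentadienyl and an amino alkoxide. N1 of that ligand holds a methyl group and H1, an ethylene bridge links N1 to O2, and N1 and O2 are both bonded to Ir7, which closes a chelate ring. H7 is bonded to Ir7, and that makes it the hydride of this story. The charges drawn on the metal and on its ring cancel, and the complex is neutral. At the start and at the end the two molecules make up one complex. On the product side, C3 is a stereocentre with its configuration drawn, N1 keeps its methyl group, and the chelate ring around Ir7 stays intact.

The drawing leaves some things open. Does H7 reach C3 before H1 reaches O6, or do the two travel together? How far along is each one at the top? Does the chelate ring tighten around Ir7 as the step runs? And what does the whole passage cost, uphill or downhill?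

Now the shape, point by point. At the saddle point the hydride lies nearer to carbon than to the metal but still bridges both, and the proton is on the move. Ir7-H7 runs from 1.60 Å at the outset to 1.97 Å at the top, and at the top C3-H7 is 1.20 Å, at the finish 1.10 Å. At the top the angle Ir7-H7-C3 comes to 153°. N1-H1 is 1.02 Å at the outset and 1.16 Å at the top, and O6-H1 is 0.98 Å at the finish. The saddle-point length of O6-H1 is left out, as the method fixes it less well. On the substrate side, O6-C3 runs from 1.21 Å through 1.33 Å at the top to 1.41 Å. For the chelate, Ir7-N1 is 2.16 Å at the outset, 2.09 Å at the top and 1.96 Å at the finish, and Ir7-O2 measures 2.00 Å at the top, against 2.06 Å at the outset and 1.96 Å at the finish.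

Now the energies, which answer the last question. OrbMol v2 imitates ωB97M-V/def2-TZVPD, and a small network trained at this level on similar steps corrected the electronic energies. Zero-point energy is missing from the electronic energies, while a hydrogen moves in this step. Barriers are counted from the first minimum, in gas-phase electronic energy. The step faces a barrier that comes to 17.1 kcal/mol. A single conformer and arrangement of the partners was followed, and a lower one may exist. The ledger lists 15.0 kcal/mol for the reverse step, and the step ends 2.1 kcal/mol above its start. The earlier and later steps of the cycle were not calculated.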